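What happens to the atoms of these two molecules on the way from the left side of this reaction to the right?

Let us take the drawing as it stands: `CCOC(C)(C)[C:3]#[CH:5].C[S:4][OH:6]>>CCOC(C)(C)/[CH:3]=[CH:5]/[S@@:4](C)=[O:6]`. On the left, C3 and C5 are the two carbons of the triple bond. C5 is the terminal carbon and carries a hydrogen of its own, which has no label. C3 is joined to a carbon that bears two methyl groups and an ethoxy group, and that carbon has no hydrogen. In the partner, S4 bears a methyl group and is joined to O6, and O6 carries H6. On the right, the former H6 is bonded to C3 and S4 is bonded to C5. S4 still bears its methyl group and O6, now drawn with a double bond between them. So the drawing asks for two new bonds, C3-H6 and C5-S4, and O6-H6 is lost. C3-C5 is drawn triple on the left and double on the right. The ethoxy group and the methyl groups keep all their drawn bonds.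

As drawn, from left to right, this step is a syn addition of a sulfenic acid to an alkyne over five centres, giving the vinyl sulfoxide.

For the numbers that come, unless something else is named, an energy here is an electronic energy at B3LYP-D3(BJ)/def2-SVP in the gas phase and a barrier is counted from the complex of the two partners. Likewise, the bond orders are of Wiberg's kind, in the IAO basis.

H6 has to leave O6 and end on C3, and S4 has to end on C5, so three bonds deserve our attention. Take C3-H6, C5-S4 and O6-H6 in turn: once 3% of the stretch of the path in which the bonds change lies behind, the electronic energy at B3LYP-D3(BJ)/def2-SVP in the gas phase has come to 14.0 kcal/mol above the complex of the two partners; C3-H6 measures 1.91 Å (bond order 0.07), C5-S4 measures 2.75 Å (0.10), O6-H6 measures 0.99 Å (0.79).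

How high is the top of the path? The climb comes out as a 22.2 kcal/mol barrier in electronic energy above the complex of the two partners at B3LYP-D3(BJ)/def2-SVP in the gas phase. Beside it stands a 22.9 kcal/mol barrier in electronic energy above the complex of the two partners at ωB97M-V/def2-TZVP//B3LYP-D3(BJ)/def2-SVP in the gas phase.

Where on the path does the transition state lie? 44% of the stretch of the path in which the bonds change lies before the transition state. Judged by how far the bond changes have come, the transition state is early. The path runs in one stage.

Now return to H6, the atom that O6 gives up and C3 receives, and look again at S4 on its way to C5: once 50% of the stretch of the path in which the bonds change lies behind, the electronic energy at B3LYP-D3(BJ)/def2-SVP in the gas phase has come to 19.1 kcal/mol above the complex of the two partners; C3-H6 measures 1.23 Å (bond order 0.60), C5-S4 measures 2.30 Å (0.54), O6-H6 measures 1.38 Å (0.29).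

The point at 50% of that stretch is not the path's end: its energy stands 30.7 kcal/mol above the minimum at the product end of the path. For the whole step, the calculation gives a -11.6 kcal/mol reaction energy in electronic energy between the minima at the two ends of the path at B3LYP-D3(BJ)/def2-SVP in the gas phase. The def2-SVP basis is too small for the bonds of oxidised sulfur. On the same geometries the more reliable ωB97M-V/def2-TZVP gives this step a reaction energy of -21.9 kcal/mol.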